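`Br/[CH:7]=[CH:3]/[CH:9]=[CH2:5].NC(=O)[CH:6]=[CH2:2]`

Let us start with the bonds. Two new bonds must form: C5-C6 forms and C7-C2 forms. Look at the diene `Br/[CH:7]=[CH:3]/[CH:9]=[CH2:5]`: C5 and C7 are its two ends, and C7 carries the bromine. In the partner `NC(=O)[CH:6]=[CH2:2]`, C6 bears the amide group and C2 is the methylene end. What happens to the bonds in between? C5-C9 drops to a single bond, C3-C7 drops to a single bond, and C6-C2 drops to a single bond, while C9-C3 rises to a double bond. You end with `NC(=O)[C@H:6]1[CH2:5][CH:9]=[CH:3][C@H:7](Br)[CH2:2]1`, a ring of six carbons as drawn, with the bromine on C7 and the amide group on C6.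

What does the saddle point look like? There the reacting atoms form a ring of six atoms; the diene is s-cis and the approach is exo. The saddle point and the minima on both sides were optimised once, and every other level is a single point on those structures.

Now you need an energy, and with it a convention: the level is B3LYP-D3(BJ)/def2-SVP in the gas phase and the energies are given in electronic energy, unless something else is named; a barrier is counted from the separated molecules. How high is the barrier, and how does the number depend on the level that you name with it? In the calculation, keeping the structures of the saddle point and of the minima on both sides as B3LYP-D3(BJ)/def2-SVP gave them, the barrier in electronic energy above the separated molecules in the gas phase is 10.8 kcal/mol at B3LYP-D3(BJ)/def2-SVP, 14.4 kcal/mol at B3LYP-D3(BJ)/def2-TZVP, 16.0 kcal/mol at M06-2X/def2-TZVP, 8.9 kcal/mol at PBE0-D3(BJ)/def2-SVP, 11.5 kcal/mol at PBE0-D3(BJ)/def2-TZVP and 18.4 kcal/mol at ωB97X-D/def2-TZVP.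

And what does the reaction give back? At the geometry's own level you find a reaction energy in electronic energy between the separate, relaxed molecules of the two sides at B3LYP-D3(BJ)/def2-SVP in the gas phase that comes to -50.2 kcal/mol. With the second basis set there is a reaction energy in electronic energy between the separate, relaxed molecules of the two sides at B3LYP-D3(BJ)/def2-TZVP//B3LYP-D3(BJ)/def2-SVP in the gas phase that comes to -43.1 kcal/mol. Next in the row stands a reaction energy in electronic energy between the separate, relaxed molecules of the two sides at M06-2X/def2-TZVP//B3LYP-D3(BJ)/def2-SVP in the gas phase that comes to -48.5 kcal/mol. Then come the two levels of the next name, with a reaction energy in electronic energy between the separate, relaxed molecules of the two sides at PBE0-D3(BJ)/def2-SVP//B3LYP-D3(BJ)/def2-SVP in the gas phase that comes to -59.7 kcal/mol and a reaction energy in electronic energy between the separate, relaxed molecules of the two sides at PBE0-D3(BJ)/def2-TZVP//B3LYP-D3(BJ)/def2-SVP in the gas phase that comes to -53.7 kcal/mol. The row closes with a reaction energy in electronic energy between the separate, relaxed molecules of the two sides at ωB97X-D/def2-TZVP//B3LYP-D3(BJ)/def2-SVP in the gas phase that comes to -49.6 kcal/mol.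

Back to the barrier. How does each level stand against the one that gave the structures? Take them in the same order. To begin, going from B3LYP-D3(BJ)/def2-SVP to B3LYP-D3(BJ)/def2-TZVP//B3LYP-D3(BJ)/def2-SVP, in electronic energy in the gas phase, raises the barrier, counted from the separated molecules, by 3.6 kcal/mol. Next, going from B3LYP-D3(BJ)/def2-SVP to M06-2X/def2-TZVP//B3LYP-D3(BJ)/def2-SVP, in electronic energy in the gas phase, raises the barrier, counted from the separated molecules, by 5.2 kcal/mol. Then, going from B3LYP-D3(BJ)/def2-SVP to PBE0-D3(BJ)/def2-SVP//B3LYP-D3(BJ)/def2-SVP, in electronic energy in the gas phase, lowers the barrier, counted from the separated molecules, by 1.8 kcal/mol. With the other basis set, going from B3LYP-D3(BJ)/def2-SVP to PBE0-D3(BJ)/def2-TZVP//B3LYP-D3(BJ)/def2-SVP, in electronic energy in the gas phase, moves the barrier, counted from the separated molecules, by 0.7 kcal/mol, which counts as about the same. Finally, going from B3LYP-D3(BJ)/def2-SVP to ωB97X-D/def2-TZVP//B3LYP-D3(BJ)/def2-SVP, in electronic energy in the gas phase, raises the barrier, counted from the separated molecules, by 7.6 kcal/mol.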